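A: The step as drawn: `C(C)(C)[C@H]1c2c(OC(=O)[C:9]1=[CH2:1])cc(OC)cc2OC.C1[CH:5]CCCC1>>[C:9]1([CH2:1][CH:5]2CCCCC2)[C@H](c2c(cc(cc2OC1=O)OC)OC)C(C)C`. C1 is a methylene end that carries only hydrogens, and it is doubly bonded to C9. C9 is a ring atom. Its neighbours are the carbonyl carbon of the cyclic ester and the ring carbon that bears the isopropyl group.

B: And the other partner?

A: C5 is the radical carbon of the cyclohexyl radical, with one hydrogen and two ring neighbours. In kind, the step is an addition of a carbon radical to the unsubstituted end of an alkene that bears a carbonyl group.

B: Which bonds change as drawn?

A: C1-C5 forms, and C1-C9 turns into a single bond. In the product the radical centre is on C9, beside the carbonyl group.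

B: How long is C1-C5 in the transition state, and how long is C1-C9 there?

A: The optimised saddle point has a C1-C5 distance of 2.36 Å at the transition state, beside C1-C9 measuring 1.35 Å at the transition state.

B: What do the two sides of the step have for comparison?

A: The reactant has C1-C9 measuring 1.33 Å at the path's reactant end. The product has C1-C9 at 1.49 Å at the product end, with C1-C5 at 1.55 Å in the path's last minimum.

B: Now the energy. How high does the barrier lie?

A: For the energies, barriers count from the partners' complex, as gas-phase electronic energy. Both geometries and energies were obtained with OrbMol v2 (a neural network potential). The calculation arrives at a barrier that comes to 5.7 kcal/mol. The start is one located arrangement of the partners, in one conformer, which need not be the lowest.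

B: And where does the step finish?

A: The product side stands at a reaction energy of -27.8 kcal/mol from the first minimum to the last. The potential aims to copy ωB97M-V with def2-TZVPD.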